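The question is how high the barrier of the step `Clc1ccccc1[C@H:7]([CH:2]=[CH2:6])[O:5][C:9](C(Cl)(Cl)Cl)=[NH:8]>>Clc1ccccc1/[CH:7]=[CH:2]/[CH2:6][NH:8][C:9](C(Cl)(Cl)Cl)=[O:5]` is and what that number means.

C7 carries the chlorophenyl ring and O5, and it stands next to the double bond C2-C6, whose free end is C6. C9 carries the trichloromethyl group and is bound to O5 and, by a double bond, to N8. Across this chain N8-C6 forms and O5-C7 breaks. In the same step C9-O5 and C7-C2 each rise to a double bond, while N8-C9 and C2-C6 each drop to a single bond. As drawn, from left to right, this step is a [3,3]-sigmatropic rearrangement of an allylic imidate to an amide (the Overman type). At the transition state the reacting atoms form a ring of six atoms, in a chair.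

From these structures one would expect the chlorophenyl ring to stabilise positive character at C7. The forecaster reasoned that this ring should ease the cleavage of the carbon-oxygen bond, while a strong bond would still have to break. The forecaster assumed that the gas phase would offer no solvent help. The forecaster expected the amide to lie below the imidate, and that conjugation of the new double bond with the ring should add to that.

For the numbers, what follows is electronic energy at ωB97M-V/def2-TZVP on geometries from B3LYP-D3(BJ)/def2-SVP in the gas phase wherever nothing else is named, with each barrier counted from the reactant at its lowest located minimum. On that footing the calculation gives a 33.7 kcal/mol barrier in electronic energy above the reactant at its lowest located minimum at ωB97M-V/def2-TZVP//B3LYP-D3(BJ)/def2-SVP in the gas phase. The blind forecast of 25.0 kcal/mol for the barrier in electronic energy above the reactant at its lowest located minimum at ωB97M-V/def2-TZVP//B3LYP-D3(BJ)/def2-SVP in the gas phase lies 8.7 kcal/mol under the calculated value.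

Now the kind of energy, beginning from that electronic barrier. With zero-point energy included, the step has a 32.4 kcal/mol barrier in electronic energy with zero-point energy above the reactant at its lowest located minimum at ωB97M-V/def2-TZVP//B3LYP-D3(BJ)/def2-SVP in the gas phase. The enthalpy of activation is the heat content of the saddle point minus that of the reactant, with zero-point energy, thermal vibrational energy and the pressure-volume term included. For this quantity the step shows a 32.1 kcal/mol barrier in enthalpy above the reactant at its lowest located minimum at ωB97M-V/def2-TZVP//B3LYP-D3(BJ)/def2-SVP in the gas phase. The next kind brings a 33.7 kcal/mol barrier in free energy (harmonic, 1 atm) above the reactant at its lowest located minimum at ωB97M-V/def2-TZVP//B3LYP-D3(BJ)/def2-SVP in the gas phase. Under the other standard state the step has a 33.7 kcal/mol barrier in free energy (harmonic, 1 M) above the reactant at its lowest located minimum at ωB97M-V/def2-TZVP//B3LYP-D3(BJ)/def2-SVP in the gas phase. The treatment of low modes yields a 33.2 kcal/mol barrier in free energy (low modes after Grimme, 1 atm) above the reactant at its lowest located minimum at ωB97M-V/def2-TZVP//B3LYP-D3(BJ)/def2-SVP in the gas phase. With that treatment and the other standard state, the figure is a 33.2 kcal/mol barrier in free energy (low modes after Grimme, 1 M) above the reactant at its lowest located minimum at ωB97M-V/def2-TZVP//B3LYP-D3(BJ)/def2-SVP in the gas phase.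

Next comes the level of theory, with the structures left as they are. On the geometries optimised at B3LYP-D3(BJ)/def2-SVP, the saddle point's and those of the minima on both sides, the barrier in electronic energy above the reactant at its lowest located minimum in the gas phase comes to 27.4 kcal/mol at B3LYP-D3(BJ)/def2-SVP, 24.9 kcal/mol at B3LYP-D3(BJ)/def2-TZVP, 34.7 kcal/mol at M06-2X/6-311+G(d,p), 36.1 kcal/mol at ωB97X-D/def2-SVP and 33.7 kcal/mol at ωB97M-V/def2-TZVP. Each level can also be set against the one that made the geometries. In the first comparison, going from B3LYP-D3(BJ)/def2-SVP to B3LYP-D3(BJ)/def2-TZVP//B3LYP-D3(BJ)/def2-SVP, in electronic energy in the gas phase, lowers the barrier, counted from the reactant at its lowest located minimum, by 2.5 kcal/mol. In the second, going from B3LYP-D3(BJ)/def2-SVP to M06-2X/6-311+G(d,p)//B3LYP-D3(BJ)/def2-SVP, in electronic energy in the gas phase, raises the barrier, counted from the reactant at its lowest located minimum, by 7.3 kcal/mol. In the third, going from B3LYP-D3(BJ)/def2-SVP to ωB97X-D/def2-SVP//B3LYP-D3(BJ)/def2-SVP, in electronic energy in the gas phase, raises the barrier, counted from the reactant at its lowest located minimum, by 8.7 kcal/mol.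

That leaves where the step leads. The path ends with a reaction energy of -20.0 kcal/mol in electronic energy between the minima at the two ends of the path at ωB97M-V/def2-TZVP//B3LYP-D3(BJ)/def2-SVP in the gas phase. The same path shows a reaction energy of -25.2 kcal/mol in electronic energy between the minima at the two ends of the path at B3LYP-D3(BJ)/def2-SVP in the gas phase. The two sides have a reaction energy of -18.5 kcal/mol in electronic energy between the separate, relaxed molecules of the two sides at ωB97M-V/def2-TZVP//B3LYP-D3(BJ)/def2-SVP in the gas phase. The blind forecast of -18.0 kcal/mol for the reaction energy in electronic energy between the separate, relaxed molecules of the two sides at ωB97M-V/def2-TZVP//B3LYP-D3(BJ)/def2-SVP in the gas phase lies 0.5 kcal/mol over the calculated value and counts as a hit.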